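`N#C[C:1]([CH:8]=[CH2:9])=[CH2:7].CC(=O)/[CH:3]=[CH:4]/Cl`

The ring of atoms in which the bonds change has six members at the saddle point, C1, C7, C4, C3, C9 and C8, in this reaction: `N#C[C:1]([CH:8]=[CH2:9])=[CH2:7].CC(=O)/[CH:3]=[CH:4]/Cl>>CC(=O)[C@@H:3]1[CH2:9][CH:8]=[C:1](C#N)[CH2:7][C@H:4]1Cl`. The step drawn here, read from left to right, is a Diels-Alder reaction. The diene is `[CH2:9]=[CH:8][C:1](=[CH2:7])C#N`, a chain of four carbons, C7, C1, C8 and C9, with double bonds at C1-C7 and C8-C9. C7 and C9 are its two methylene ends, C8 bears one hydrogen, and C1 bears the cyano group. The dienophile is `CC(=O)/[CH:3]=[CH:4]/Cl`, with a double bond at C3-C4, an acetyl group on C3 and a chlorine on C4, the two groups trans as drawn. Two bonds form: C9-C3 and C7-C4. C1-C7, C9-C8 and C3-C4 each drop to a single bond, and C8-C1 rises to a double bond. The transition state is endo, with acetyl as the reference group, and s-cis. The product `CC(=O)[C@@H:3]1[CH2:9][CH:8]=[C:1](C#N)[CH2:7][C@H:4]1Cl` has a new six-carbon ring, with C7 and C9 now methylene links and with C3 and C4 each a stereocentre bearing one hydrogen. The two barriers are taken from the separated molecules; one level serves throughout, B3LYP-D3(BJ)/def2-SVP in the gas phase, for geometries and harmonic frequencies too; in this class two molecules meet at the saddle point. Zero-point energy is what a molecule's vibrations keep at absolute zero; a barrier takes in its change from starting point to saddle point. In electronic energy the barrier is 10.3 kcal/mol, with zero-point energy 11.9 kcal/mol: this step's correction comes to +1.6 kcal/mol. +1.7 kcal/mol is the median correction over 3,922 of the class's steps, and +1.3 kcal/mol to +2.1 kcal/mol holds four in five of them; the step told here lies inside that range. With only the electronic barrier of a further step in hand: add 1.7 kcal/mol, keep 0.4 kcal/mol as margin; at least four of five counted steps lay inside. Tried on this step: 10.3 kcal/mol and 1.7 kcal/mol add up to 12.0 kcal/mol; the calculation gives 11.9 kcal/mol: 0.1 kcal/mol off, inside the margin. This step's electronic barrier is better taken from ωB97M-V/def2-TZVP, which on the same geometries gives 17.5 kcal/mol.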